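The diene `[CH2:1]=[CH:2]/[CH:9]=[CH:5]\Cl` carries a chlorine atom on its terminal carbon C5, while its other end, C1, is a plain methylene group. In the quinone `O=C1C=CC(=O)[C:4](F)=[CH:3]1` the double bond C3-C4 lies between two carbonyl groups, and C4 bears a fluorine atom. Two bonds form: C1-C3 closes at the unsubstituted ends and C5-C4 is the new bond between the two halogen-bearing carbons. In the product C2-C9 rises to a double bond, while C1-C2, C5-C9 and C3-C4 drop to single bonds. The reacting atoms make a ring of six at the transition state, which is exo.

How high should the saddle point lie? The forecaster reasoned that the two carbonyl groups and the fluorine make the quinone double bond a good partner for a diene. It thought that the chlorine leaves the diene only weakly activated. The forecaster argued that the chlorine on C5 would cost the diene something on the way into its reactive shape. A barrier somewhat above that of the unsubstituted parent was therefore expected.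

How much energy should the step release? The forecaster reasoned that trading pi bonds for sigma bonds would release much energy, and it thought that the neighbouring halogenated carbons in the fused frame would take some of it back.

Before any energy, the convention: barriers are counted from the separated molecules; unless something else is named they are given in electronic energy, in the gas phase, at ωB97M-V/def2-TZVP//B3LYP-D3(BJ)/def2-SVP. For this step the calculation finds a 23.5 kcal/mol barrier in electronic energy above the separated molecules at ωB97M-V/def2-TZVP//B3LYP-D3(BJ)/def2-SVP in the gas phase. The blind forecast of 19.0 kcal/mol for the barrier in electronic energy above the separated molecules at ωB97M-V/def2-TZVP//B3LYP-D3(BJ)/def2-SVP in the gas phase lies 4.5 kcal/mol under the calculated value.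

For the two sides as a whole the outcome is a reaction energy in electronic energy between the separate, relaxed molecules of the two sides at ωB97M-V/def2-TZVP//B3LYP-D3(BJ)/def2-SVP in the gas phase that comes to -43.1 kcal/mol. On this quantity, the blind forecast of -24.0 kcal/mol for the reaction energy in electronic energy between the separate, relaxed molecules of the two sides at ωB97M-V/def2-TZVP//B3LYP-D3(BJ)/def2-SVP in the gas phase lies 19.1 kcal/mol over the calculated value.

What does the same saddle point give in other kinds of energy? With the vibrations in their ground state, going from electronic energy to electronic energy with zero-point energy at B3LYP-D3(BJ)/def2-SVP in the gas phase raises the barrier, counted from the separated molecules, by 1.3 kcal/mol. The next kind is the enthalpy: going from electronic energy to enthalpy at B3LYP-D3(BJ)/def2-SVP in the gas phase moves the barrier, counted from the separated molecules, by 0.6 kcal/mol, which counts as about the same.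

The free energy of activation is the difference in free energy between the transition state and the starting molecules, the quantity that enters a rate expression. For this step, going from electronic energy to free energy (harmonic, 1 atm) at B3LYP-D3(BJ)/def2-SVP in the gas phase raises the barrier, counted from the separated molecules, by 15.2 kcal/mol. The harmonic treatment yields a 38.8 kcal/mol barrier in free energy (harmonic, 1 atm) above the separated molecules at ωB97M-V/def2-TZVP//B3LYP-D3(BJ)/def2-SVP in the gas phase.

Which standard state is meant also counts. At the other standard state the harmonic value is a 36.9 kcal/mol barrier in free energy (harmonic, 1 M) above the separated molecules at ωB97M-V/def2-TZVP//B3LYP-D3(BJ)/def2-SVP in the gas phase. With the low modes handled after Grimme, the computed result is a 37.3 kcal/mol barrier in free energy (low modes after Grimme, 1 M) above the separated molecules at ωB97M-V/def2-TZVP//B3LYP-D3(BJ)/def2-SVP in the gas phase.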